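The forecaster could see the structures and which bonds change; it could see no energy and no length. What has to be known before anything else is the drawing itself: `CCC[NH2+:5][C@](OCC(F)(F)F)([O-:2])c1cc(ccc1NC(=O)c1ccc(C2CCCCC2)cc1)C(F)(F)F.[O:3]=[c:10]1cccc[nH:4]1>>c1c(NC(c2ccc(C3CCCCC3)cc2)=O)c([C@@]([OH:2])([NH:5]CCC)OCC(F)(F)F)cc(C(F)(F)F)c1.[n:4]1[c:10](cccc1)[OH:3]`. In kind, the step is a proton relay by way of 2-pyridone that turns a zwitterionic tetrahedral adduct into the neutral one.

What can be read off it? In the substrate, N5 carries H5 and a positive charge, and O2 carries a negative charge, both on the same tetrahedral carbon. In the pyridone, H4 sits on N4, and O3 is double-bonded to C10. On the product side, O2-H4 forms and H5-O3 forms, while N5-H5 breaks and N4-H4 breaks. In the drawing, O3-C10 turns into a single bond.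

What could be argued from this alone? The forecaster reasoned that a charge-separated adduct would be very unstable. It expected neutralising the charges to release a lot of energy, even after paying for the tautomer change in the pyridone. The forecaster concluded that the adduct should sit in a shallow well and that escape from it should be easy.

The forecaster assumed that O2 would be the driving force and would pull H4 off N4 first. That pull should build negative charge on O3, and O3 should only then strip H5 from N5. The forecaster pictured O2-H4 as close to a finished bond at the transition state. H5-O3 should there look like a short, strong contact, with the bond itself unfinished.

What do these claims have to be tested against? The origin of both energies and geometries is OrbMol v2, which is a neural network potential. Throughout, gas-phase free energy (low modes treated after Grimme, 298 K, 1 atm) is meant, counted from the path's first minimum, unless noted; in that minimum the molecules lie together as one complex.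

What is the balance of the step? The two sides differ by a reaction energy of -1.1 kcal/mol, from the first minimum to the last, with the products together as one complex. At this level, and between these complexes, the step releases less energy than the forecaster expected. And how high is the saddle point? The calculation gives a barrier of 3.3 kcal/mol. The blind guess of 3.0 kcal/mol for the barrier came out 0.3 kcal/mol too low. The path was followed from one starting conformer.

Which lengths tell us what the saddle point looks like? The bonds that break offer a reference, and the reactant has N5-H5 of length 1.05 Å at the path's start and N4-H4 measuring 1.04 Å at the path's start. At the saddle point, N5-H5 in the transition state, 1.35 Å, is longer than N4-H4, 1.14 Å.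

Can lengths alone be trusted here? A second measure is needed. Wiberg bond orders come from GFN2-xTB. The computed saddle point shows N5-H5 with a bond order of 0.36 in the transition state and N4-H4 with a bond order of 0.63. For the bonds that form, it has O2-H4 with a bond order of 0.26 and H5-O3 with a bond order of 0.50. In the ring, the structure shows O3-C10 with a bond order of 1.30.

That leaves the lengths of the forming bonds, and each needs a yardstick. The product supplies it, with O2-H4 of length 1.00 Å at the product end and H5-O3 measuring 1.00 Å at the end of the path. The transition state has O2-H4 at 1.38 Å at the saddle point. The forecast of 1.20 Å for O2-H4 proved 0.18 Å too short. On the other side of the pyridone, the same structure has H5-O3 measuring 1.16 Å at the transition state. The guess of 1.50 Å for H5-O3 ended up 0.34 Å too long. The forecast that H4 would move first did not hold: at the saddle point, the transfer of H5 is further along. The potential approximates ωB97M-V/def2-TZVPD. To match DFT on similar steps, the energy of the saddle point was lowered by three tenths of a kcal/mol.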